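`c1csc([C:5]#[N+:8][O-:1])c1.CCS(=O)(=O)[C:9]#[N:3]`

Two molecules, two triple bonds. In the first, C5 carries a thiophene ring and is bound to N8, and N8 carries O1. The formal charges are plus on N8 and minus on O1. In the second, C9 carries the ethylsulfonyl group through its sulfur, and N3 is the open end of the cyano group. I write the step down: `c1csc([C:5]#[N+:8][O-:1])c1.CCS(=O)(=O)[C:9]#[N:3]>>CCS(=O)(=O)[c:9]1[o:1][n:8][c:5](-c2cccs2)[n:3]1`.

The step drawn here, read from left to right, is a 1,3-dipolar cycloaddition of a nitrile oxide to a cyano group.

Two bonds form: C5-N3 and O1-C9. C5-N8 and N3-C9 are both drawn triple on the left. In the product, C5, N3, C9, O1 and N8 stand in one five-membered ring, with the thiophene ring on C5 and the sulfonyl group on C9. At the saddle point the reacting atoms form a ring of five atoms. That saddle point and the minima on both sides were optimised at B3LYP-D3(BJ)/def2-SVP. Every other level here is a single point on those geometries.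

So I have three questions. How high is the barrier at the geometry's own level? What does each other level give? How far does each one stand from the geometry's own number? I take them in that order, one functional after another, one basis set after another.

I fix the convention now: what follows is electronic energy at B3LYP-D3(BJ)/def2-SVP in the gas phase, with each barrier counted from the separated molecules, wherever nothing else is named. My starting number is a barrier that comes to 4.9 kcal/mol in electronic energy above the separated molecules at B3LYP-D3(BJ)/def2-SVP in the gas phase. The opening single point gives a barrier that comes to 3.6 kcal/mol in electronic energy above the separated molecules at B3LYP-D3(BJ)/6-31G(d)//B3LYP-D3(BJ)/def2-SVP in the gas phase. The next one gives a barrier that comes to 8.3 kcal/mol in electronic energy above the separated molecules at B3LYP-D3(BJ)/def2-TZVP//B3LYP-D3(BJ)/def2-SVP in the gas phase. I move on and note a barrier that comes to 8.2 kcal/mol in electronic energy above the separated molecules at M06-2X/6-31G(d)//B3LYP-D3(BJ)/def2-SVP in the gas phase. Beside it I write a barrier that comes to 9.5 kcal/mol in electronic energy above the separated molecules at M06-2X/6-311+G(d,p)//B3LYP-D3(BJ)/def2-SVP in the gas phase. The final entry is a barrier that comes to 9.3 kcal/mol in electronic energy above the separated molecules at ωB97X-D/def2-SVP//B3LYP-D3(BJ)/def2-SVP in the gas phase.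

Now the two ends of the path, in the same order. I start from a reaction energy that comes to -58.1 kcal/mol in electronic energy between the separate, relaxed molecules of the two sides at B3LYP-D3(BJ)/def2-SVP in the gas phase. The opening single point gives a reaction energy that comes to -61.2 kcal/mol in electronic energy between the separate, relaxed molecules of the two sides at B3LYP-D3(BJ)/6-31G(d)//B3LYP-D3(BJ)/def2-SVP in the gas phase. The next one gives a reaction energy that comes to -52.3 kcal/mol in electronic energy between the separate, relaxed molecules of the two sides at B3LYP-D3(BJ)/def2-TZVP//B3LYP-D3(BJ)/def2-SVP in the gas phase. I move on and note a reaction energy that comes to -66.2 kcal/mol in electronic energy between the separate, relaxed molecules of the two sides at M06-2X/6-31G(d)//B3LYP-D3(BJ)/def2-SVP in the gas phase. Beside it I write a reaction energy that comes to -60.8 kcal/mol in electronic energy between the separate, relaxed molecules of the two sides at M06-2X/6-311+G(d,p)//B3LYP-D3(BJ)/def2-SVP in the gas phase. The final entry is a reaction energy that comes to -64.5 kcal/mol in electronic energy between the separate, relaxed molecules of the two sides at ωB97X-D/def2-SVP//B3LYP-D3(BJ)/def2-SVP in the gas phase.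

That leaves the third question, back at the barrier. What is the shift for the opening single point? Going from B3LYP-D3(BJ)/def2-SVP to B3LYP-D3(BJ)/6-31G(d)//B3LYP-D3(BJ)/def2-SVP, in electronic energy in the gas phase, lowers the barrier, counted from the separated molecules, by 1.3 kcal/mol. And for the next one? Going from B3LYP-D3(BJ)/def2-SVP to B3LYP-D3(BJ)/def2-TZVP//B3LYP-D3(BJ)/def2-SVP, in electronic energy in the gas phase, raises the barrier, counted from the separated molecules, by 3.4 kcal/mol. I turn to the third level. Going from B3LYP-D3(BJ)/def2-SVP to M06-2X/6-31G(d)//B3LYP-D3(BJ)/def2-SVP, in electronic energy in the gas phase, raises the barrier, counted from the separated molecules, by 3.3 kcal/mol. Then its neighbour. Going from B3LYP-D3(BJ)/def2-SVP to M06-2X/6-311+G(d,p)//B3LYP-D3(BJ)/def2-SVP, in electronic energy in the gas phase, raises the barrier, counted from the separated molecules, by 4.6 kcal/mol. One level remains. Going from B3LYP-D3(BJ)/def2-SVP to ωB97X-D/def2-SVP//B3LYP-D3(BJ)/def2-SVP, in electronic energy in the gas phase, raises the barrier, counted from the separated molecules, by 4.4 kcal/mol.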